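The alkyne `[CH:9]#[C:4]C(C)(C)CC` has a bare hydrogen on its terminal carbon C9, while the internal carbon C4 is bonded to a quaternary carbon that bears two methyl groups and an ethyl group. In the alkyne `C#CC(C)(C)[N+](=O)[O-]` a nitro group takes the place of that ethyl group, and everything else stays as drawn. Each alkyne meets the sulfenic acid `CSO`, and the reaction of the ethyl member reads `CCC(C)(C)[C:4]#[CH:9].C[S:6][OH:7]>>CCC(C)(C)/[CH:4]=[CH:9]/[S@:6](C)=[O:7]`. Two bonds form, C4-H7 and C9-S6, and O7-H7 breaks. Oxygen O7 stays on sulfur in the product `CCC(C)(C)/[CH:4]=[CH:9]/[S@:6](C)=[O:7]`, and the nitro member gives `C[S@@:6](=[O:7])/[CH:9]=[CH:4]/C(C)(C)[N+](=O)[O-]` in the same way. The varied group touches none of the reacting atoms: it stands on the quaternary carbon bonded to C4.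

From the structures, the ethyl group should leave the triple bond essentially unpolarised. The forecaster reasoned that the nitro group would act as a strong inductive acceptor close to C4. When S6 begins to bond to C9, density in the triple bond should shift toward C4, and the acceptor should stabilise that developing charge. The nitro oxygens might also make favourable contacts with the migrating hydrogen and the polar sulfur-oxygen bond. Against this, C4 should be less basic toward the incoming hydrogen, and dipole repulsion with the sulfinyl oxygen should cancel part of the benefit. The forecaster concluded that the nitro member would have the lower barrier, and it expected the remote position of the group to keep the gap limited.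

Energies are given in electronic energy at ωB97M-V/def2-TZVP//B3LYP-D3(BJ)/def2-SVP in the gas phase, unless something else is named, and a barrier is counted from the separated molecules. Now the direction of the effect: the blind forecast that the nitro member would have the lower barrier holds: the barrier in electronic energy above the separated molecules at ωB97M-V/def2-TZVP//B3LYP-D3(BJ)/def2-SVP in the gas phase for the nitro member, 10.6 kcal/mol, is lower than that for the ethyl member, 15.3 kcal/mol. The blind forecast of 1.5 kcal/mol for the gap by which the nitro member would lie below the other, both barriers taken in electronic energy above the separated molecules at ωB97M-V/def2-TZVP//B3LYP-D3(BJ)/def2-SVP in the gas phase, came out 3.2 kcal/mol too small. In the calculation, the barrier in electronic energy above the separated molecules at ωB97M-V/def2-TZVP//B3LYP-D3(BJ)/def2-SVP in the gas phase of the nitro member lies 4.7 kcal/mol below that of the ethyl member.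

The two transition states can now be read bond by bond, and bond orders are Wiberg bond orders in the IAO basis, at B3LYP-D3(BJ)/def2-SVP. Next to the varied group stands C4, and the bond that forms there is C4-H7. C4-H7 at the transition state of the nitro member, 1.56 Å, is longer than that bond at the transition state of the ethyl member, 1.44 Å, and the share of its change in bond order that C4-H7 has made at the transition state of the ethyl member, 38%, is larger than that at the transition state of the nitro member, 28%. The hydrogen on its way to C4 comes from oxygen, and the bond that breaks is O7-H7. O7-H7 at the transition state of the ethyl member, 1.17 Å, is longer than that bond at the transition state of the nitro member, 1.09 Å, and the share of its change in bond order that O7-H7 has made at the transition state of the ethyl member, 39%, is larger than that at the transition state of the nitro member, 29%. At the other end of the triple bond, C9-S6 forms. C9-S6 at the transition state of the nitro member, 2.32 Å, is shorter than that bond at the transition state of the ethyl member, 2.36 Å, while the share of its change in bond order that C9-S6 has made at the transition state of the ethyl member, 46%, and that at the transition state of the nitro member, 48%, are about the same.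

Within each member, the bonds can also be set against one another. At the transition state of the ethyl member, O7-H7 and C4-H7 are about equally far along, and the transition state of the ethyl member is central. At the transition state of the nitro member, C9-S6 is further along than C4-H7, and O7-H7 and C4-H7 are about equally far along at the transition state of the nitro member. The transition state of the nitro member is early.

Now the end of the step. The reaction energy in electronic energy between the separate, relaxed molecules of the two sides at ωB97M-V/def2-TZVP//B3LYP-D3(BJ)/def2-SVP in the gas phase for the ethyl member, -30.8 kcal/mol, is higher than that for the nitro member, -33.9 kcal/mol. A second pair of barriers belongs beside the first. The barrier in electronic energy above the separated molecules at B3LYP-D3(BJ)/def2-SVP in the gas phase for the ethyl member, 9.2 kcal/mol, is higher than that for the nitro member, 5.4 kcal/mol.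

Does the C4-H7 distance go along with the barrier here?

In this pair the lower barrier in electronic energy above the separated molecules at ωB97M-V/def2-TZVP//B3LYP-D3(BJ)/def2-SVP in the gas phase goes with the longer C4-H7 distance at the transition state.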